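`CC(=O)[C:6]#[N+:5][O-:4].CC[C:7](C(F)F)=[O:3]`

The carbon C6 of `CC(=O)C#[N+][O-]` bears an acetyl group, and the carbonyl carbon C7 of `CCC(=O)C(F)F` bears an ethyl group and a difluoromethyl group. The reaction as drawn is `CC(=O)[C:6]#[N+:5][O-:4].CC[C:7](C(F)F)=[O:3]>>CC[C@@:7]1(C(F)F)[O:4][N:5]=[C:6](C(C)=O)[O:3]1`. The step drawn here, read from left to right, is a 1,3-dipolar cycloaddition of a nitrile oxide to a carbonyl group. In the nitrile oxide, C6 is triply bonded to N5, N5 carries a formal positive charge, and the terminal oxygen O4 on N5 carries a formal negative charge. In the ketone, C7 is doubly bonded to O3. The product is a neutral molecule built on a five-membered ring of C7, O4, N5, C6 and O3. Two bonds form: C6-O3 and O4-C7. The C6-N5 triple bond drops to a double bond, and the O3-C7 double bond drops to a single bond. No pair of atoms bonded in the reactants is parted in the product. The formal charges on N5 and O4 are absent from the product. In the ring, C7 holds four different groups, O3, O4, the ethyl group and the difluoromethyl group, and the product is drawn with one defined configuration at this carbon. Both levels are run on one set of geometries, from B3LYP-D3(BJ)/def2-SVP; electronic energies in the gas phase are used throughout; a reaction energy is the difference between the separate, relaxed molecules of the two sides. For this step the calculation gives a reaction energy of -40.2 kcal/mol at M06-2X/def2-TZVP and of -41.9 kcal/mol at ωB97M-V/def2-TZVP: the reaction energy shifts by -1.7 kcal/mol. Among the 75 steps counted for this class, the shift has its median at -2.1 kcal/mol; -2.8 kcal/mol to -1.2 kcal/mol holds eight of ten; this step, one of those counted, lies inside that span. As to a further step of the class, take 2.1 kcal/mol off its reaction energy at M06-2X/def2-TZVP to estimate the one at ωB97M-V/def2-TZVP, with a margin of 0.9 kcal/mol, that span's farthest reach from its median; that margin is on the change of level alone. On this step: -40.2 kcal/mol less 2.1 kcal/mol gives -42.3 kcal/mol; the value computed at ωB97M-V/def2-TZVP is -41.9 kcal/mol, a gap of 0.4 kcal/mol, inside the margin; the rule aside, 1.7 kcal/mol separates the value at M06-2X/def2-TZVP from the value at ωB97M-V/def2-TZVP.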